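The one bond that has to be broken in `O=C[C@@H:8]1[CH2:9][C:1](c2ccccc2)=[N:7]1>>O=C/[CH:8]=[N:7]\[C:1](c1ccccc1)=[CH2:9]` is C9-C8. As drawn, from left to right, this step is a four-electron ring opening of a 1-azetine. The reactant is a four-membered ring of C1, N7, C8 and C9, with one double bond in the ring, between C1 and N7. C8 is a saturated ring carbon joined to N7 and to C9; it bears a formyl group and one hydrogen, and it is the one stereocentre of the molecule. C9 is a methylene carbon between C8 and C1, with nothing on it beyond its two hydrogens. C1 bears a phenyl group, and N7 carries no substituent beyond its two ring neighbours. The formyl group therefore stands on one end of the bond that has to break, and the phenyl group stands on the ring atom joined to the other end, C9. C9-C8 breaks, and this is the one bond lost from the ring. C9-C1 rises to a double bond, N7-C8 rises to a double bond, and C1-N7 drops to a single bond. The product is an open chain with two new double bonds, linked through N7 and C1. C9 is now a terminal methylene end, and C1 bears the phenyl group, with N7 and C9 as its other neighbours. C8 bears the formyl group and one hydrogen and is a stereocentre no longer. Across the new double bond at N7, the formyl group and C1 stand cis as drawn. The carbon-oxygen double bond of the formyl group and the phenyl group appear on both sides as drawn. The geometries come from B3LYP-D3(BJ)/def2-SVP; the barriers, electronic energies in the gas phase, count from the reactant at its lowest located minimum. This step's barrier reads 32.7 kcal/mol at B3LYP/def2-SVP and 31.4 kcal/mol at B3LYP-D3(BJ)/def2-SVP, a move by -1.3 kcal/mol. Eight of ten of the 328 steps of its class computed alike show a move between -1.3 kcal/mol and +0.3 kcal/mol, with a median of -0.3 kcal/mol: this step lies at the lower edge of that span. A small median move, -0.3 kcal/mol: on a next step of this class computed alike allow for 1.0 kcal/mol around the barrier at B3LYP/def2-SVP with the median added: so near the sum came to the barrier at B3LYP-D3(BJ)/def2-SVP in eight of ten or more of these steps. On this step itself 32.7 kcal/mol with the median added gives 32.4 kcal/mol, 1.0 kcal/mol from the 31.4 kcal/mol at B3LYP-D3(BJ)/def2-SVP: within that allowance.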